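How high is the barrier for each of the two kinds of hydrogen that the oxygen of this amine oxide can take?

Let us take it slowly and read the molecule first: `C[C:5]([CH3:3])([CH2:7]C1CC1)[N+:4](C)(C)[O-:10]`. Its nitrogen, N4, has a positive formal charge and carries two methyl groups and the oxygen O10, which has the negative formal charge. The fourth bond from N4 goes to C5, a carbon with no hydrogen of its own. C5 bears two methyl groups and a methylene group, and that methylene carbon carries a cyclopropyl ring. The hydrogens within reach of the question therefore sit on the neighbours of C5.

That gives the fork. The methyl hydrogen path, with its reacting atoms labelled, is `C[C:5](CC1CC1)([CH3:3])[N+:4](C)(C)[O-:10]>>C[C:5](CC1CC1)=[CH2:3].C[N:4](C)[OH:10]`. Here O10 takes H3 from the methyl carbon C3: H3-O10 forms, while H3-C3 and C5-N4 break. C3-C5 rises to a double bond. The methylene hydrogen path is `C[C:5](C)([CH2:7]C1CC1)[N+:4](C)(C)[O-:10]>>C[C:5](C)=[CH:7]C1CC1.C[N:4](C)[OH:10]`. Here O10 takes H7 from C7, the carbon that bears the cyclopropyl ring: H7-O10 forms, while H7-C7 and C5-N4 break. C7-C5 rises to a double bond. The first path leaves the alkene `C=C(C)CC1CC1`, the second leaves the alkene `CC(C)=CC1CC1`, and both leave `CN(C)O` beside it.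

From these structures alone, a forecaster reasoned that the new double bond should be partly in place at the transition state. It reasoned that the trisubstituted double bond beside the cyclopropyl ring should bring extra stabilization, and that part of it would appear at the saddle point. The terminal double bond of the methyl hydrogen path was thought to offer no such help. Against this, the forecaster expected an eclipsing cost between the cyclopropyl ring on C7 and a methyl group on C5. The forecaster judged that the stabilization would outweigh that cost. The forecaster expected that the methylene hydrogen path would have the lower barrier. It reasoned that the gap would be limited because only a fraction of the product stabilization would be felt.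

What follows is electronic energy at ωB97M-V/def2-TZVP on geometries from B3LYP-D3(BJ)/def2-SVP in the gas phase, with each barrier counted from the reactant at its lowest located minimum, wherever nothing else is named. For the two barriers themselves, the blind forecast that the methylene hydrogen path would have the lower barrier holds: the barrier in electronic energy above the reactant at its lowest located minimum at ωB97M-V/def2-TZVP//B3LYP-D3(BJ)/def2-SVP in the gas phase on the methylene hydrogen path, 25.1 kcal/mol, is lower than that on the methyl hydrogen path, 26.2 kcal/mol. The blind forecast of 1.5 kcal/mol for the gap by which the methylene hydrogen path would lie below the other, both barriers taken in electronic energy above the reactant at its lowest located minimum at ωB97M-V/def2-TZVP//B3LYP-D3(BJ)/def2-SVP in the gas phase, came out 0.4 kcal/mol too large, which counts as a hit.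

Now to the saddle points. By bond order is meant the Wiberg bond order in the IAO basis, at B3LYP-D3(BJ)/def2-SVP. Take the methyl hydrogen path: its saddle point has lengths of 1.34 Å for H3-O10 and 1.27 Å for H3-C3 and 2.23 Å for C5-N4 at the transition state of the methyl hydrogen path. H3-O10 stands at 41% of its change in bond order, and H3-C3 stands at 42% of its change in bond order. H3-C3 and H3-O10 are about equally far along at the transition state of the methyl hydrogen path. At the transition state of the methyl hydrogen path, C5-N4 is further along than H3-O10, and at the transition state of the methyl hydrogen path, C5-N4 is further along than H3-C3.

Turning to the methylene hydrogen path, its saddle point has lengths of 1.33 Å for H7-O10 and 1.28 Å for H7-C7 and 2.24 Å for C5-N4 at the transition state of the methylene hydrogen path. H7-O10 stands at 42% of its change in bond order, and H7-C7 stands at 44% of its change in bond order. H7-C7 and H7-O10 are about equally far along at the transition state of the methylene hydrogen path.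

Now set the two side by side. The transition state is central in both paths. For the bond to nitrogen, the two paths are about the same in the C5-N4 distance and the share of its change in bond order that C5-N4 has made, all at the transition state.

That brings us back to your question. The methylene hydrogen path is favoured over the methyl hydrogen path, of the paths computed. In numbers, the barrier in electronic energy above the reactant at its lowest located minimum at ωB97M-V/def2-TZVP//B3LYP-D3(BJ)/def2-SVP in the gas phase of the methyl hydrogen path lies 1.1 kcal/mol above that of the methylene hydrogen path.

The two product sides can be compared as well: the reaction energy in electronic energy between the separate, relaxed molecules of the two sides at ωB97M-V/def2-TZVP//B3LYP-D3(BJ)/def2-SVP in the gas phase on the methylene hydrogen path, 2.3 kcal/mol, is lower than that on the methyl hydrogen path, 4.0 kcal/mol. A second pair of barriers comes from the level used for the geometries: the barrier in electronic energy above the reactant at its lowest located minimum at B3LYP-D3(BJ)/def2-SVP in the gas phase on the methylene hydrogen path, 14.0 kcal/mol, is lower than that on the methyl hydrogen path, 16.0 kcal/mol.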